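The reactant `N[CH2:2][CH2:5][O:9][CH:6]=[C:7]=[NH:3]` is an open chain. An amino group sits on the methylene carbon C2, C2 is bonded to a second methylene carbon C5, and C5 is bonded to the ether oxygen O9. On the other side of O9 stands C6, which bears one hydrogen and is drawn with a double bond to C7; C7 in turn is drawn with a double bond to N3, the nitrogen that carries a hydrogen.

Which bonds must change to reach `[H]/[N:3]=[C:7](\[CH:6]=[O+:9]/[CH2-:5])[CH2:2]N`? The aminomethyl carbon leaves its neighbour and moves to the central carbon of the cumulated unit: C5-C2 breaks and C2-C7 forms. In the product C5 is a terminal methylene carbon with a formal negative charge, attached only to O9, and O9 carries a formal positive charge. C6-C7 drops to a single bond, and the double bond at C6 is now drawn to O9. N3 and C7 stay joined by a drawn double bond.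

What does a carbon shift of this kind cost, and what does the charge-separated product cost against the neutral chain? An energy needs a convention, and here barriers are counted from the minimum at the reactant end of the path; unless something else is named they are given in electronic energy, in the gas phase, at B3LYP-D3(BJ)/def2-SVP. The saddle point and the minima on both sides of it were optimised at B3LYP-D3(BJ)/def2-SVP, and every other level is a single point on those structures.

How high is the barrier at the geometry's own level? The calculation finds a 65.3 kcal/mol barrier in electronic energy above the minimum at the reactant end of the path at B3LYP-D3(BJ)/def2-SVP in the gas phase. For the product side it returns a reaction energy of 23.3 kcal/mol in electronic energy between the minima at the two ends of the path at B3LYP-D3(BJ)/def2-SVP in the gas phase.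

What appears when the same functional and basis set are used with the dispersion term left off? The computed result is a 66.3 kcal/mol barrier in electronic energy above the minimum at the reactant end of the path at B3LYP/def2-SVP//B3LYP-D3(BJ)/def2-SVP in the gas phase. The two ends of the path are then separated by a reaction energy of 23.7 kcal/mol in electronic energy between the minima at the two ends of the path at B3LYP/def2-SVP//B3LYP-D3(BJ)/def2-SVP in the gas phase.

What does the third level, different in both functional and basis set, assign to the same structures? The single points yield a 70.3 kcal/mol barrier in electronic energy above the minimum at the reactant end of the path at ωB97M-V/def2-TZVP//B3LYP-D3(BJ)/def2-SVP in the gas phase. Between the two minima they yield a reaction energy of 34.1 kcal/mol in electronic energy between the minima at the two ends of the path at ωB97M-V/def2-TZVP//B3LYP-D3(BJ)/def2-SVP in the gas phase.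

How large is the shift of the barrier against the geometry's own level? In the calculation, set against B3LYP-D3(BJ)/def2-SVP, ωB97M-V/def2-TZVP//B3LYP-D3(BJ)/def2-SVP raises the barrier, counted from the minimum at the reactant end of the path, by 5.1 kcal/mol, both in electronic energy in the gas phase.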